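Question: what happens to the bonds in the step `C[C:1](=[CH2:9])[CH2:5][O:3][S@@:4](=O)c1ccncc1>>C[C:1]([CH2:9][S:4](=O)(c1ccncc1)=[O:3])=[CH2:5]`, and what does the step cost?

On the left, S4 carries a doubly bonded oxygen and a pyridine ring, and it is tied through O3 to the methylene carbon C5. C5 stands on C1, which bears a methyl group and the double bond to the methylene end C9. On the right, S4 sits on C9, and the double bond of the carbon chain now joins C1 to C5. The step drawn here, read from left to right, is a [2,3] rearrangement of an allyl sulfinate to an allyl sulfone.

Reading the two drawings against each other, C9-S4 forms and C5-O3 breaks. C1-C5 rises to a double bond, C9-C1 drops to a single bond, and O3-S4 rises to a double bond. At the transition state the reacting atoms form a ring of five atoms.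

For all that comes next, the bond orders are of Wiberg's kind, in the IAO basis and the charges are IAO charges, at B3LYP-D3(BJ)/def2-SVP. Three questions are open. How long are the forming and the breaking bond at the saddle point? Which of the two has come further? Where between reactant and product does the saddle point lie?

The optimised saddle structure has 2.53 Å for C9-S4 and 2.09 Å for C5-O3 at the transition state. The two ends of the path have C5-O3 at 1.44 Å at the reactant end of the path and C9-S4 at 1.83 Å at the product end of the path. As for the progress of each bond, C9-S4 has made 29% of its change in bond order at the transition state, and C5-O3 has made 63% of its change in bond order. Along the path C9-S4 lags behind C5-O3. Along the path the bonds change in one stage. Within the carbon chain, the saddle structure has a C1-C5 bond order of 1.40 at the transition state and a C9-C1 bond order of 1.48. The saddle point is central, and the two forming and breaking bonds have made 46% of their change in bond order on average at the transition state.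

Which way does charge move along the link between oxygen and sulfur as the oxygen parts from C5? The oxygen goes from O3 with a charge of -0.57 e at the reactant end of the path to O3 with a charge of -0.75 e at the transition state. Its sulfur neighbour goes from S4 with a charge of 1.24 e at the reactant end of the path to S4 with a charge of 1.45 e at the transition state.

How high is the climb, and where does the step end? Energies are given in electronic energy at ωB97M-V/def2-TZVP//B3LYP-D3(BJ)/def2-SVP in the gas phase and a barrier is counted from the reactant at its lowest located minimum, unless something else is named. The calculation gives this rearrangement a 37.3 kcal/mol barrier in electronic energy above the reactant at its lowest located minimum at ωB97M-V/def2-TZVP//B3LYP-D3(BJ)/def2-SVP in the gas phase. The step closes with a reaction energy that comes to -11.2 kcal/mol in electronic energy between the reactant and the product, each at its lowest located minimum at ωB97M-V/def2-TZVP//B3LYP-D3(BJ)/def2-SVP in the gas phase.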